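Look at the board, and read the step as it is drawn: `CC(=O)c1ccc([C@:6]2(C(F)(F)F)[CH2:3][C:4](=O)[O:5]2)cc1>>CC(=O)c1ccc([C:6](C(F)(F)F)=[CH2:3])cc1.O=[C:4]=[O:5]`. The forecaster thought at once that the ring would have to open partway before the carbon dioxide unit could depart, and it pictured that open form as zwitterion-like.

The step drawn here, read from left to right, is a loss of carbon dioxide from a beta-lactone ([2+2] cycloreversion to an alkene).

What can you read straight off the drawing? The reactant `CC(=O)c1ccc([C@:6]2(C(F)(F)F)[CH2:3][C:4](=O)[O:5]2)cc1` has a four-membered ring made of C6, C3, C4 and O5. C6 carries the trifluoromethyl group and an aryl ring with an acetyl group in the para position. C3 is a plain methylene, and C4 is the carbonyl carbon, joined to O5 in the ring. Which bonds have to go? C3-C4 breaks, and C6-O5 breaks. C3-C6 rises to a double bond, and O5-C4 rises to a double bond. What you have on the right are the alkene `C=C(c1ccc(C(C)=O)cc1)C(F)(F)F` and carbon dioxide `O=C=O`.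

Now think along with the forecaster. What would you make of C6? The forecaster reasoned that the aryl ring could delocalize positive character at C6 once the carbon-oxygen bond lengthened. The forecaster argued that the trifluoromethyl group would pull the opposite way. The para acetyl group was thought to weaken what the aryl ring could donate. The forecaster concluded that C6 would be only moderately able to carry charge. The methylene at C3 should give no extra help to the cleavage of C3-C4. The forecaster judged that this balance would push the barrier up for a lactone with an aryl group.

And the transition state? The forecaster expected both ring bonds to be substantially broken there. C6-O5 should be well stretched, and C3-C4 should be shorter but clearly elongated. The forecaster pictured the new double bond as still unformed and the carbon dioxide unit as still bent, and it reasoned that the transition state should be central.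

Keep those expectations in mind, and turn to the calculation. It locates a saddle point with a single imaginary frequency of 796i cm-1. Begin with the carbon-carbon bond of the ring, where you find C3-C4 at 1.53 Å at the reactant end of the path and C3-C4 at 1.73 Å at the transition state. The forecast of 1.90 Å for C3-C4 was 0.17 Å too long.

What about the carbon-oxygen bond? The optimised structures have C6-O5 at 1.46 Å at the reactant end of the path and C6-O5 at 2.22 Å at the transition state. The forecast of 2.20 Å for C6-O5 was 0.02 Å too short, which counts as a hit.

Lengths alone leave you asking how far each bond has come. Charges are IAO charges and bond orders are Wiberg bond orders in the IAO basis, at B3LYP-D3(BJ)/def2-SVP. Compare the two breaking bonds: the bond order of C6-O5 at the transition state, 0.16, is smaller than that of C3-C4, 0.61. And the two bonds that rise to double bonds? At the saddle point you read a C3-C6 bond order of 1.21 at the transition state and an O5-C4 bond order of 1.48. Now put the breaking bonds on a common scale: C3-C4 stands at 35% of its change in bond order, and C6-O5 stands at 82% of its change in bond order. On average the two breaking bonds stand at 59% of their change in bond order. The blind forecast that the transition state would be central holds: the saddle point is central.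

Which of the two bonds stands where? C6-O5 is further along than C3-C4 at the transition state. Now look at the motion across the saddle point itself: of the stretching of the two breaking bonds in the imaginary mode, C3-C4 makes up 76%. As for the shape of the whole route, the path runs in one stage.

That leaves the energies. Unless something else is named, an energy here is a free energy (harmonic, 1 atm) at ωB97M-V/def2-TZVP on geometries from B3LYP-D3(BJ)/def2-SVP in the gas phase, and a barrier is counted from the reactant at its lowest located minimum. What does the whole step come to? The calculation assigns it a -22.3 kcal/mol reaction energy in free energy (harmonic, 1 atm) between the separate, relaxed molecules of the two sides at ωB97M-V/def2-TZVP//B3LYP-D3(BJ)/def2-SVP in the gas phase.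

Does a surrounding medium touch the climb? Going from the gas phase to the SMD (solvation model based on density) continuum model of toluene at B3LYP-D3(BJ)/def2-SVP, in electronic energy, lowers the barrier, counted from the reactant at its lowest located minimum, by 1.6 kcal/mol. For the other medium, going from the gas phase to the SMD (solvation model based on density) continuum model of acetonitrile at B3LYP-D3(BJ)/def2-SVP, in electronic energy, lowers the barrier, counted from the reactant at its lowest located minimum, by 3.2 kcal/mol.

And how high is the climb itself, level by level? Keeping the structures of the saddle point and of the minima on both sides as B3LYP-D3(BJ)/def2-SVP gave them, the barrier in free energy (harmonic, 1 atm) above the reactant at its lowest located minimum in the gas phase is 36.0 kcal/mol at B3LYP-D3(BJ)/def2-SVP, 35.6 kcal/mol at B3LYP/6-31G(d), 42.5 kcal/mol at ωB97X-D/6-311+G(d,p), 45.8 kcal/mol at ωB97X-D/def2-SVP and 44.1 kcal/mol at ωB97M-V/def2-TZVP. The blind forecast of 39.0 kcal/mol for the barrier in free energy (harmonic, 1 atm) above the reactant at its lowest located minimum at ωB97M-V/def2-TZVP//B3LYP-D3(BJ)/def2-SVP in the gas phase was 5.1 kcal/mol too low.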